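`C[C:1](=[CH2:7])[O:8][CH2:2][C:6]#[C:4]c1ccoc1>>C[C:1]([CH2:7][C:4](c1ccoc1)=[C:6]=[CH2:2])=[O:8]`

`COC(=O)C[C:4]#[C:6][CH2:2][O:8][C:1](C)=[CH2:7]>>COC(=O)C[C:4]([CH2:7][C:1](C)=[O:8])=[C:6]=[CH2:2]`

As drawn, from left to right, either reaction is a propargyl Claisen-type [3,3]-sigmatropic rearrangement to an allene.

One change separates the two reactants: the group on C4 is 3-furyl in the 3-furyl member and (methoxycarbonyl)methyl in the (methoxycarbonyl)methyl member. Everything else is shared, so one description does for both. Each reactant is an ether. O8 links C1 to the methylene C2; C1 carries a methyl group and a double bond to the terminal methylene C7, and C2 is bonded to the alkyne carbon C6, whose triple-bond partner is C4.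

The drawn change: C7-C4 forms and O8-C2 breaks. Alongside, C1-O8 rises to a double bond, C7-C1 drops to a single bond and C2-C6 rises to a double bond, while C6-C4 is triple in the reactant and double in the product. The reacting atoms form a ring of six atoms at the transition state.

Worth keeping straight: C4 is an atom that gains a bond, and the changed group is attached right to it. In the 3-furyl member a furan ring carbon is bonded to C4. In the (methoxycarbonyl)methyl member a methylene carbon is, with the ester carbonyl one atom out.

Each product is a methyl ketone with C1 as the carbonyl carbon and O8 as its oxygen. C7 is the methylene between C1 and C4, and C4, C6 and C2 make up an allene with a terminal methylene at C2.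

A barrier means, for both members, the height above the reactant at its lowest located minimum; gaps of 1.0 kcal/mol or less are left uncalled; the barriers are given in electronic energy, all of them at B3LYP-D3(BJ)/def2-SVP; the geometries come from the gas phase for both media.

In the gas phase the barrier is 28.2 kcal/mol for the 3-furyl member and 25.3 kcal/mol for the (methoxycarbonyl)methyl member; the (methoxycarbonyl)methyl member's is the lower by 2.9 kcal/mol.

The barriers in a conductor-like polarizable continuum model of acetonitrile are 28.0 kcal/mol for the 3-furyl member and 26.3 kcal/mol for the (methoxycarbonyl)methyl member; the gap is 1.7 kcal/mol, and the lower barrier is the (methoxycarbonyl)methyl member's.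

The 3-furyl member's barrier moves by -0.2 kcal/mol from the gas phase to the conductor-like model of acetonitrile, the (methoxycarbonyl)methyl member's by +1.0 kcal/mol; the gap, the (methoxycarbonyl)methyl member's barrier less the 3-furyl member's, goes from -2.9 kcal/mol to -1.7 kcal/mol: a move of 1.2 kcal/mol.

Among 100 counted pairs that 73 reactions of the class form, the sizes of the moves have these medians: 0.4 kcal/mol for a barrier, 0.4 kcal/mol for a gap; for eight of ten gaps the move is 0.7 kcal/mol or less; of the 77 pairs with a called gap in the gas phase the order is the same in the conductor-like model of acetonitrile for 75, the other way round for none and too close to call for 2; the class's count takes in this pair too.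

When a further pair of the class is taken up, the gap in the conductor-like model of acetonitrile is estimated as the gap in the gas phase, plus or minus 0.7 kcal/mol in eight cases of ten; a single barrier moves no further here than a gap: 0.4 kcal/mol in the median against 0.4 kcal/mol; these numbers leave aside how near the continuum model comes to the truth.

With 1.2 kcal/mol, the move of this pair's gap lies beyond the allowance of 0.7 kcal/mol; the pair's order holds: the (methoxycarbonyl)methyl member has the lower barrier in the gas phase and in the conductor-like model of acetonitrile.

How often such an estimate holds was counted on some computed cases of the class; for further cases it may hold less often.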